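`CC[C:3](=[O:1])/[CH:4]=[C:8](/C)[O:2][C:9](=O)c1ccoc1`

Let us start with what sits where on the board. C3 carries an ethyl group and a double bond to O1. C8 carries a methyl group and a single bond to O2. C4, with its one hydrogen, stands between them and is double-bonded to C8. O2 carries C9, a carbonyl carbon that also bears a furan ring.

Written out, the step is `CC[C:3](=[O:1])/[CH:4]=[C:8](/C)[O:2][C:9](=O)c1ccoc1>>CC/[C:3]([O:1][C:9](=O)c1ccoc1)=[CH:4]/[C:8](C)=[O:2]`.

As drawn, from left to right, this step is a 1,5-shift of an acyl group between the two oxygens of an enol ester of a 1,3-dicarbonyl compound.

In the drawing O1-C9 forms and O2-C9 breaks. C3-C4 and C8-O2 each rise to a double bond, while O1-C3 and C4-C8 each drop to a single bond. The ethyl group stays on C3 and the methyl group stays on C8, so the two sides of the drawing differ in which oxygen carries the acyl group.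

The forecaster judged the two ends of the chain to be nearly equivalent. It reasoned that the transition state should therefore sit near the midpoint of the path. The forecaster expected O1-C9 and O2-C9 to change in step and the path to run in a single stage through one transition state. It reasoned that no distinct tetrahedral plateau would appear. The forecaster reasoned that distorting the ester carbonyl would add to the cost of the step, while the conjugated chain would keep that cost from climbing further.

We need our conventions on the board: barriers are counted from the minimum at the reactant end of the path; unless something else is named they are given in electronic energy, in the gas phase, at B3LYP-D3(BJ)/def2-SVP. For the bonds, the bond orders are of Wiberg's kind, in the IAO basis and the charges are IAO charges.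

We keep our eyes on C9, O1 and O2 along the path: at 1% of the stretch of the path in which the bonds change the electronic energy at B3LYP-D3(BJ)/def2-SVP in the gas phase is 4.8 kcal/mol above the minimum at the reactant end of the path, with O1-C9 at 2.36 Å (bond order 0.06), O2-C9 at 1.41 Å (0.91).

Where does the transition state lie? The transition state comes at 51% of the stretch of the path in which the bonds change. The blind forecast that the transition state would be central holds: judged by how far the bond changes have come at the transition state, 50% on average (under 40% early, over 60% late), the transition state is central; the per cent of the stretch says where it lies on the way, which is another measure.

Do O2-C9 and O1-C9 change together or one after the other? The blind forecast that the two bonds would change together along the path holds: along the path O2-C9 and O1-C9 change together. O2-C9 reaches half of its change at 50% of the stretch of the path in which the bonds change, and O1-C9 reaches half of its change at 52% of that stretch. At the transition state, O2-C9 and O1-C9 are about equally far along.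

How high is the saddle point? The calculation gives a 17.9 kcal/mol barrier in electronic energy above the minimum at the reactant end of the path at ωB97M-V/def2-TZVP//B3LYP-D3(BJ)/def2-SVP in the gas phase. The path itself has a 16.4 kcal/mol barrier in electronic energy above the minimum at the reactant end of the path at B3LYP-D3(BJ)/def2-SVP in the gas phase. The blind forecast of 24.0 kcal/mol for the barrier in electronic energy above the minimum at the reactant end of the path at B3LYP-D3(BJ)/def2-SVP in the gas phase was 7.6 kcal/mol too high.

On the shape of the path, the blind forecast that the path would run in one stage holds: the path runs in one stage.

C9 is the atom we watch once more: at 76% of the stretch of the path in which the bonds change the electronic energy at B3LYP-D3(BJ)/def2-SVP in the gas phase is 9.4 kcal/mol above the minimum at the reactant end of the path, with O1-C9 at 1.46 Å (bond order 0.82), O2-C9 at 2.08 Å (0.15). The point at 76% of that stretch is not the path's end: its energy stands 8.9 kcal/mol above the minimum at the product end of the path. The step as a whole carries a 0.5 kcal/mol reaction energy in electronic energy between the minima at the two ends of the path at B3LYP-D3(BJ)/def2-SVP in the gas phase.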